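Let us start with what we can see on the board: the groups that sit on or beside the atoms that will react. One partner is the same in all four members, `C[C:5](C)=[CH:6]C=O`. Its double bond runs between C5 and C6. C5 carries two methyl groups, and C6 carries one hydrogen and the formyl group.

The other partner is a chain of four carbons with two double bonds, and in the fluoro member it is `F/[CH:2]=[CH:4]/[CH:3]=[CH2:9]`. Walking along it we pass C2, C4, C3 and C9. C9 is a methylene end, and C2 carries the fluorine.

Now we write the whole change for the fluoro member: `F/[CH:2]=[CH:4]/[CH:3]=[CH2:9].C[C:5](C)=[CH:6]C=O>>C[C:5]1(C)[C@H:2](F)[CH:4]=[CH:3][CH2:9][C@@H:6]1C=O`. Two bonds form, C9-C6 and C2-C5, and the reacting atoms make a ring of six atoms at the transition state. In the drawn product, C3-C4 rises to a double bond, while C9-C3, C4-C2 and C6-C5 each drop to a single bond. The product is `C[C:5]1(C)[C@H:2](F)[CH:4]=[CH:3][CH2:9][C@@H:6]1C=O`. In that ring, C5 with its two methyl groups stands between C2 with its fluorine and C6 with its formyl group.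

What differs from member to member? Only the group on C2. Beside the fluoro diene we put `[CH2:9]=[CH:3]/[CH:4]=[CH:2]/Br` with the bromo group, `[CH2:9]=[CH:3]/[CH:4]=[CH:2]/[N+](=O)[O-]` with the nitro group and `[CH2:9]=[CH:3]/[CH:4]=[CH:2]/Cl` with the chloro group. The varied group therefore stands directly on a reacting atom, at the diene end that bonds to C5 with its two methyl groups. The other diene end, C9, carries no group in any member.

As drawn, the members fall into two groups. In the fluoro, bromo and chloro members, a single halogen atom is bonded to C2 and nothing further hangs on it. In the nitro member, the atom on C2 is a formally positive nitrogen with two oxygens on it, one of them formally negative.

What should these groups do to the barrier? The forecaster reasoned that the aldehyde group would pull density from C6 and C5. It reasoned that the reaction should run best with a diene that stays rich in electrons, and that a group draining the diene's pi system would raise the barrier. The forecaster expected a large group on C2 to raise it further because the new bond would have to form at C5 with its two methyl groups. The forecaster thought that the nitro group would be a strong pi acceptor and large as well, so it expected the highest barrier there. The forecaster judged that the halogens would withdraw only mildly and return some lone-pair density to the pi system, so it expected all three to sit below nitro. The forecaster expected the fluoro group to suffer least as the smallest group and the best donor, the chloro group to come next as larger and a poorer donor, and the bromo group to be the slowest of the three as the largest.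

Now we turn to the calculation. What follows is electronic energy at ωB97M-V/def2-TZVP on geometries from B3LYP-D3(BJ)/def2-SVP in the gas phase, with each barrier counted from the separated molecules, wherever nothing else is named.

The barriers come first. The blind forecast that the barriers would rise in the order the fluoro member, the chloro member, the bromo member and the nitro member does not hold: in rising order of the barrier in electronic energy above the separated molecules at ωB97M-V/def2-TZVP//B3LYP-D3(BJ)/def2-SVP in the gas phase: the nitro member, 19.5 kcal/mol; the fluoro member, 20.7 kcal/mol, and the bromo member, 21.3 kcal/mol, and the chloro member, 21.3 kcal/mol, about the same. Across the series the calculation has a range of 1.8 kcal/mol between the lowest and the highest value of the barrier in electronic energy above the separated molecules at ωB97M-V/def2-TZVP//B3LYP-D3(BJ)/def2-SVP in the gas phase in the series. The geometry calculations carry barriers of their own, and across the series they span a range of 2.8 kcal/mol between the lowest and the highest value of the barrier in electronic energy above the separated molecules at B3LYP-D3(BJ)/def2-SVP in the gas phase in the series.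

Does the reaction energy change from member to member along with the barrier? In rising order of the reaction energy in electronic energy between the separate, relaxed molecules of the two sides at ωB97M-V/def2-TZVP//B3LYP-D3(BJ)/def2-SVP in the gas phase: the fluoro member, -43.9 kcal/mol, and the bromo member, -43.5 kcal/mol, about the same; the chloro member, -42.2 kcal/mol, and the nitro member, -42.1 kcal/mol, about the same.

The next questions concern bonds and charges at the saddle point. The charges are IAO charges and the bond orders are of Wiberg's kind, in the IAO basis, at B3LYP-D3(BJ)/def2-SVP.

How far along is the saddle point on the path? The transition state is early in all four members. We can put a figure on each member for the two forming bonds. On average the two forming bonds stand at 35% of their change in bond order at the transition state of the fluoro member; on average the two forming bonds stand at 35% of their change in bond order at the transition state of the bromo member. On average the two forming bonds stand at 35% of their change in bond order at the transition state of the nitro member; on average the two forming bonds stand at 36% of their change in bond order at the transition state of the chloro member.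

Now we take one distance, the contact between the methylene end of the diene and the formyl-bearing carbon. In rising order of the length of C9-C6 at the transition state: the nitro member, 2.17 Å; the bromo member, 2.25 Å, and the chloro member, 2.26 Å, about the same; the fluoro member, 2.33 Å.

How evenly do the two forming bonds change at the saddle point? In rising order of the synchronicity at the transition state: the fluoro member, 0.87, and the nitro member, 0.89, about the same; the chloro member, 0.96, and the bromo member, 0.97, about the same. For two members the computed structures allow a statement bond by bond: at the transition state of the chloro member, C2-C5 and C9-C6 are about equally far along, and at the transition state of the bromo member, C2-C5 and C9-C6 are about equally far along.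

Last come the charges, with the two diene ends on the board first. In rising order of the charge on C9 at the transition state: the fluoro member, -0.25 e, and the bromo member, -0.24 e, and the chloro member, -0.24 e, about the same; the nitro member, -0.21 e. At the end that carries the varied group, in rising order of the charge on C2 at the transition state: the bromo member, -0.20 e; the chloro member, -0.15 e; the nitro member, -0.12 e; the fluoro member, 0.16 e.

We cross over to the aldehyde partner. There the computed structures have C6 with a charge of -0.19 e at the transition state of the fluoro member and C5 with a charge of 0.06 e. Beside that pair we set C6 with a charge of -0.19 e at the transition state of the bromo member and C5 with a charge of 0.08 e. Then come C6 with a charge of -0.19 e at the transition state of the nitro member and C5 with a charge of 0.10 e. The board also takes C6 with a charge of -0.19 e at the transition state of the chloro member and C5 with a charge of 0.07 e.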